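`C1CC1[C:3]1=[CH:5][C@@H:2]2CC[C@H:9]1[C:4]2=[O:7]`

A: Two bonds have to break, C2-C4 and C9-C4, and both belong to C4, the carbonyl carbon. As drawn, no bond forms between atoms that were unbonded. C2-C5 rises to a double bond, C3-C9 rises to a double bond, and C5-C3 drops to a single bond. C4 leaves with O7 as carbon monoxide, `[C-:4]#[O+:7]`, and C4-O7 is drawn as a triple bond there.

B: Lay out the reactant for me.

A: `C1CC1[C:3]1=[CH:5][C@@H:2]2CC[C@H:9]1[C:4]2=[O:7]` is a bicyclic ketone with C2 and C9 as bridgeheads. Three bridges link them: C4 alone, the pair C5 and C3 with their double bond, and a chain of two methylene groups. C5, C2 and C9 each carry one hydrogen. C3 carries the cyclopropyl group instead.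

B: Does the cyclopropyl ring take part?

A: None of its bonds stands among those that change.

B: And what remains once the carbonyl bridge has gone?

A: One molecule goes in and two come out. Take away the one-carbon bridge and `C1=CC(C2CC2)=CCC1` is left. Its ring has six atoms and two double bonds. The labelled form, `C1CC1[C:3]1=[CH:9]CC[CH:2]=[CH:5]1`, has C3-C9 and C2-C5 as its double bonds, with the single bond C5-C3 between them and the cyclopropyl group still on C3.

B: So the open questions. Where along the path does the transition state lie? How high is it? Do C2-C4 and C9-C4 change together, or one after the other?

A: We walk it from the reactant end. Two conventions come ahead of any figure. Unless something else is named, an energy here is an electronic energy at B3LYP-D3(BJ)/def2-SVP in the gas phase, and a barrier is counted from the minimum at the reactant end of the path. By bond order is meant the Wiberg bond order in the IAO basis, by charge the IAO charge.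

B: Start at the reactant end of the stretch. Look at C4 and its two bonds to the bridgeheads.

A: In the calculation, 1% into the stretch of the path in which the bonds change, the electronic energy at B3LYP-D3(BJ)/def2-SVP in the gas phase stands at 7.8 kcal/mol above the minimum at the reactant end of the path; C2-C4 is 1.65 Å long (bond order 0.85), C9-C4 is 1.60 Å long (0.87).

B: Next, the top of the path. Where does it stand, counted by the bond changes?

A: As computed, the transition state lies at 48% of the stretch of the path in which the bonds change, and judged by how far the bond changes have come, the transition state is central.

B: What do the two bonds to C4 look like up there?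

A: Along the computed path, 48% into the stretch of the path in which the bonds change, the electronic energy at B3LYP-D3(BJ)/def2-SVP in the gas phase stands at 34.2 kcal/mol above the minimum at the reactant end of the path; C2-C4 is 2.12 Å long (bond order 0.39), C9-C4 is 2.07 Å long (0.42).

B: How high is that top, then?

A: The climb comes out as a 34.2 kcal/mol barrier in electronic energy above the minimum at the reactant end of the path at B3LYP-D3(BJ)/def2-SVP in the gas phase. Beside it stands a 38.0 kcal/mol barrier in electronic energy above the minimum at the reactant end of the path at ωB97M-V/def2-TZVP//B3LYP-D3(BJ)/def2-SVP in the gas phase.

B: Now the order of the two breaking bonds. Does one of them go ahead of the other?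

A: C2-C4 is half changed at 43% of the stretch of the path in which the bonds change, and C9-C4 is half changed at 45% of that stretch. In the calculation, along the path C2-C4 and C9-C4 change together.

B: Last, the product end of the stretch. Look again at C4 and at the atoms C2 and C9 that it is leaving.

A: In the same calculation, 99% into the stretch of the path in which the bonds change, the electronic energy at B3LYP-D3(BJ)/def2-SVP in the gas phase stands at 17.5 kcal/mol above the minimum at the reactant end of the path; C2-C4 is 2.66 Å long (bond order 0.05), C9-C4 is 2.63 Å long (0.06).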